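`[CH:7]#[N+:8][CH2-:5].C[C:2](C)=[CH:3]Oc1ccccc1>>C[C:2]1(C)[CH:7]=[N:8][CH2:5][C@H:3]1Oc1ccccc1`

`[CH:7]#[N+:8][CH2-:5].COC(OC)[CH:3]=[C:2](C)C>>COC(OC)[C@@H:3]1[CH2:5][N:8]=[CH:7][C:2]1(C)C`

Each of the two reactions drawn here, read from left to right, is a 1,3-dipolar cycloaddition of a nitrile ylide to an alkene.

Both reactions start from the same nitrile ylide, a three-atom chain in which the terminal carbon C7 carries one hydrogen and is triply bonded to the positively charged N8, while N8 is singly bonded to C5, a methylene carbon with a formal negative charge. The alkene partner in both has a double bond C2-C3: C2 carries two methyl groups, and C3 carries one hydrogen and the group that varies. The same two bonds form in both reactions: C7-C2 joins one end of the ylide to the alkene carbon with the two methyl groups, and C5-C3 joins the methylene end to the other alkene carbon. No bond breaks as drawn, C2-C3 drops to a single bond, and C7-N8 drops to a double bond. The one group that is changed sits directly on C3, an atom that gains a bond. In the phenoxy member it is a phenyl ring attached through an oxygen atom. In the dimethoxymethyl member it is a carbon bearing one hydrogen and two methoxy groups. Each product contains a five-membered ring of four carbons and one nitrogen. That ring holds one carbon-nitrogen double bond, and the varied group stands on C3.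

No lower barrier is named where the two lie within 1.0 kcal/mol; both levels use one set of geometries, optimised at B3LYP-D3(BJ)/def2-SVP; the two barriers have the same kind of zero: the separated molecules; all barriers here are electronic energies in the gas phase. The phenoxy member's barrier stands at 8.7 kcal/mol and the dimethoxymethyl member's at 5.2 kcal/mol at B3LYP-D3(BJ)/def2-SVP: the dimethoxymethyl member has the lower barrier, by 3.5 kcal/mol. The phenoxy member comes to a barrier of 12.2 kcal/mol at ωB97M-V/def2-TZVP, the dimethoxymethyl member to one of 7.6 kcal/mol: the dimethoxymethyl member has the lower barrier, by 4.6 kcal/mol. Between B3LYP-D3(BJ)/def2-SVP and ωB97M-V/def2-TZVP the two barriers move by +3.5 kcal/mol (the phenoxy member) and +2.4 kcal/mol (the dimethoxymethyl member); the dimethoxymethyl member's barrier less the phenoxy member's makes a gap of -3.5 kcal/mol before the change and of -4.6 kcal/mol after, a move of 1.1 kcal/mol. For the 128 pairs counted in this class, which 130 reactions make up, by size, the median move is 2.9 kcal/mol for a barrier and 0.2 kcal/mol for a gap, and eight gaps of ten move by 0.6 kcal/mol or less; the order that is called at B3LYP-D3(BJ)/def2-SVP, in 94 pairs, stands at ωB97M-V/def2-TZVP in 93, is turned round in none and is too close to call in 1; this pair is one of those counted. When a further pair of the class is taken up, take the gap at B3LYP-D3(BJ)/def2-SVP as the estimate of the gap at ωB97M-V/def2-TZVP, usually to within 0.6 kcal/mol; a single barrier is another matter: its median move, 2.9 kcal/mol, is at least twice the gap's, 0.2 kcal/mol; the 0.6 kcal/mol comes from the spread of the gaps' moves and says nothing of the error of either level. For this pair the gap's move is 1.1 kcal/mol: beyond the 0.6 kcal/mol that covers eight cases of ten; the pair's order holds: the dimethoxymethyl member has the lower barrier at B3LYP-D3(BJ)/def2-SVP and at ωB97M-V/def2-TZVP.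

How often such an estimate holds was counted on some computed cases of the class; for further cases it may hold less often.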